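I start where the forecaster started, with the structures alone. The forecaster thought of this step as a carbene insertion read backwards. The forecaster reasoned that such an insertion would run with almost no hurdle of its own. The forward barrier should then be set by the cost of reaching the products, with only a small extra on top.

Let me lay the atoms out for myself. The reactant is `CCCN(C)C(N)=O`, with labels `C[N:5](C(N)=O)[CH2:2][CH2:8]C`. C2 carries H2. C2 is bonded to N5 on one side and to C8 on the other. N5 also carries a methyl group and the carbonyl carbon of the urea unit. The products are `[H]/[C-:2]=[N+:5](\C)C(N)=O` and `C[CH3:8]`. Three bonds are in play as drawn. C2-C8 breaks. C2-H2 breaks. C8-H2 forms. The three reacting atoms C2, H2 and C8 make a ring of three atoms at the saddle point. In the drawn product C2 bears a formal negative charge and N5 a formal positive one.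

Next, what help do the groups give? The forecaster reasoned that the lone pair on N5 would steady the carbon left behind at C2. It thought the urea carbonyl would compete for that lone pair, and it thought this would weaken the help. The forecaster judged that C8 would offer the departing fragment no special support. Two bonds lost against one new bond and some extra bonding to nitrogen should be costly, the forecaster argued. From that count it guessed the barrier.

Then the look of the saddle point. The forecaster expected so costly a step to have a late transition state, one that should look like the separated fragments. It expected C2-C8 to be largely broken there. It expected C2-H2 to be clearly stretched, with H2 expected close to C8.

Now I go to the calculation, geometry before energy. I need the starting lengths. The calculation gives C2-C8 at 1.54 Å at the reactant end of the path and C2-H2 at 1.10 Å. At the saddle point it gives 1.43 Å for C8-H2 and 1.20 Å for C2-H2 and 2.29 Å for C2-C8 at the transition state. For reference, the finished bond in ethane shows C8-H2 at 1.10 Å at the product end of the path.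

I want to know how far each bond has gone. One convention is needed: by bond order is meant the Wiberg bond order in the IAO basis, by charge the IAO charge, at B3LYP-D3(BJ)/def2-SVP. For the carbon-carbon bond, C2-C8 stands at 49% of its change in bond order at the transition state. For the bond that gives up the hydrogen, C2-H2 stands at 34% of its change in bond order. For the bond that takes it, C8-H2 stands at 32% of its change in bond order. Over the set, on average the three forming and breaking bonds stand at 38% of their change in bond order. The bond to nitrogen has its own entry, and the calculation gives a bond order of 1.26 for C2-N5. As to the course of the path, the path has a single stage.

What about charge on C2? The calculation gives -0.12 e on C2 at the reactant end of the path and then -0.30 e on C2 at the transition state.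

Now the energy. A convention again: barriers are counted from the minimum at the reactant end of the path; unless something else is named they are given in electronic energy, in the gas phase, at ωB97M-V/def2-TZVP//B3LYP-D3(BJ)/def2-SVP. The calculation gives a barrier of 79.2 kcal/mol in electronic energy above the minimum at the reactant end of the path at ωB97M-V/def2-TZVP//B3LYP-D3(BJ)/def2-SVP in the gas phase. For the whole step it gives a reaction energy of 52.6 kcal/mol in electronic energy between the minima at the two ends of the path at ωB97M-V/def2-TZVP//B3LYP-D3(BJ)/def2-SVP in the gas phase. At this level the hurdle for the reverse insertion, which is the extra on top of the reaction energy, is higher than the forecaster guessed.

I take the guesses one at a time. On the height, the blind forecast of 78.0 kcal/mol for the barrier in electronic energy above the minimum at the reactant end of the path at ωB97M-V/def2-TZVP//B3LYP-D3(BJ)/def2-SVP in the gas phase came out 1.2 kcal/mol too low, which counts as a hit. On the carbon-carbon distance, the blind forecast of 2.35 Å for C2-C8 at the transition state came out 0.06 Å too long, which counts as a hit. On the distance from C2 to the hydrogen, the forecast of 1.50 Å for C2-H2 came out 0.30 Å too long. On the place of the saddle point along the path, the blind forecast that the transition state would be late does not hold: this is an early transition state.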